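`C[C:6](C)([C:3]#[CH:7])[O:5][S@@:4](=O)c1ccc(F)cc1`

Two methyl groups sit on C6, which also carries the alkyne carbon C3 and the oxygen O5. O5 links C6 to the sulfur S4, and S4 bears a second oxygen and a fluorophenyl ring. At the other end of the alkyne, C7 carries one hydrogen. The step as drawn is `C[C:6](C)([C:3]#[CH:7])[O:5][S@@:4](=O)c1ccc(F)cc1>>C[C:6](C)=[C:3]=[CH:7][S:4](=O)(c1ccc(F)cc1)=[O:5]`. The step drawn here, read from left to right, is a [2,3] rearrangement of a propargyl sulfinate to an allenyl sulfone.

Which bonds must change? C7-S4 forms and C6-O5 breaks. As drawn, C3-C6 rises to a double bond, O5-S4 rises to a double bond, and C7-C3 goes from a triple bond to a double bond. The methyl groups stay on C6, and the fluorophenyl ring stays on S4. At the saddle point the reacting atoms C6, C3, C7, S4 and O5 form a ring of five atoms.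

How high is that saddle point? The saddle point and the minima on both sides were optimised at B3LYP-D3(BJ)/def2-SVP, and each other level here is a single point on those geometries. Energies are given in electronic energy at B3LYP-D3(BJ)/def2-SVP in the gas phase and a barrier is counted from the reactant at its lowest located minimum, unless something else is named. For this rearrangement the calculation gives a barrier of 30.1 kcal/mol at B3LYP-D3(BJ)/def2-SVP in the gas phase, in electronic energy, above the reactant at its lowest located minimum.

What energy separates the two ends of the step? The allenyl sulfone stands at a -2.1 kcal/mol reaction energy at B3LYP-D3(BJ)/def2-SVP in the gas phase, in electronic energy, between the reactant and the product, each at its lowest located minimum.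

What does a second functional give on those geometries, with the basis set unchanged? On the same geometries the calculation yields a barrier of 35.5 kcal/mol at ωB97X-D/def2-SVP//B3LYP-D3(BJ)/def2-SVP in the gas phase, in electronic energy, above the reactant at its lowest located minimum. The two ends of the step are then separated by a -3.5 kcal/mol reaction energy at ωB97X-D/def2-SVP//B3LYP-D3(BJ)/def2-SVP in the gas phase, in electronic energy, between the reactant and the product, each at its lowest located minimum. With B3LYP-D3(BJ)/def2-SVP as the reference, ωB97X-D/def2-SVP//B3LYP-D3(BJ)/def2-SVP gives a barrier, counted from the reactant at its lowest located minimum, that is 5.4 kcal/mol higher, in electronic energy in the gas phase.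

And what of a second basis set with that same second functional? Here the saddle point stands at a barrier of 33.6 kcal/mol at ωB97X-D/6-311+G(d,p)//B3LYP-D3(BJ)/def2-SVP in the gas phase, in electronic energy, above the reactant at its lowest located minimum. The two ends of the step are separated by a -5.8 kcal/mol reaction energy at ωB97X-D/6-311+G(d,p)//B3LYP-D3(BJ)/def2-SVP in the gas phase, in electronic energy, between the reactant and the product, each at its lowest located minimum. With B3LYP-D3(BJ)/def2-SVP as the reference, ωB97X-D/6-311+G(d,p)//B3LYP-D3(BJ)/def2-SVP gives a barrier, counted from the reactant at its lowest located minimum, that is 3.5 kcal/mol higher, in electronic energy in the gas phase. Outside that comparison, for steps of this kind the more reliable ωB97M-V/def2-TZVP puts the reaction energy about 10 kcal/mol lower than ωB97X-D/6-311+G(d,p) does, which would make it about -16 kcal/mol for this step. ωB97M-V/def2-TZVP also gives this step a barrier of 30.4 kcal/mol.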